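Notes to self on `C=C[N:2]=[N+:3]=[N-:9].CO[C:1]1=[CH:4]CCC1=O>>C=C[N:2]1[N:3]=[N:9][C@@H:4]2CCC(=O)[C@:1]12OC`. Two bonds have to be made: N2-C1 and N9-C4. Nothing is drawn as breaking outright, but N2-N3 drops to a single bond, and so does C1-C4. N2 is the azide nitrogen carrying the vinyl group and N9 is the terminal nitrogen. C1 is the ring carbon with the methoxy group, right next to the ketone carbon, and C4 is its partner in the ring double bond, carrying one hydrogen. In the product, N2, N3, N9, C4 and C1 make up a five-membered ring that shares C1-C4 with the five-membered ketone ring.

The step drawn here, read from left to right, is a 1,3-dipolar cycloaddition of an azide to an alkene.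

At the saddle point the reacting atoms form a ring of five atoms. That saddle point and the minima on both sides were optimised at B3LYP-D3(BJ)/def2-SVP in gas phase, and every other level here is a single point on those geometries. Two things to pin down: how high is the barrier, and how far does the number differ from one level to the next?

From here on, unless the sentence names something else, read every energy as electronic energy at B3LYP-D3(BJ)/def2-SVP in the gas phase and every barrier as measured from the separated molecules. The reference to keep in mind is a barrier of 10.4 kcal/mol at B3LYP-D3(BJ)/def2-SVP in the gas phase, in electronic energy, above the separated molecules. The opening single point comes out at a barrier of 19.5 kcal/mol at B3LYP/def2-SVP//B3LYP-D3(BJ)/def2-SVP in the gas phase, in electronic energy, above the separated molecules. Staying on that basis set with another functional, the calculation has a barrier of 15.6 kcal/mol at ωB97X-D/def2-SVP//B3LYP-D3(BJ)/def2-SVP in the gas phase, in electronic energy, above the separated molecules. Keeping that functional and changing the basis set brings a barrier of 17.3 kcal/mol at ωB97X-D/6-311+G(d,p)//B3LYP-D3(BJ)/def2-SVP in the gas phase, in electronic energy, above the separated molecules. Another functional on another basis set closes the round with a barrier of 15.5 kcal/mol at PBE0-D3(BJ)/def2-TZVP//B3LYP-D3(BJ)/def2-SVP in the gas phase, in electronic energy, above the separated molecules.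

Now the reaction energies, in the same order. The reference here is a -23.5 kcal/mol reaction energy at B3LYP-D3(BJ)/def2-SVP in the gas phase, in electronic energy, between the separate, relaxed molecules of the two sides. Next in line stands a -14.7 kcal/mol reaction energy at B3LYP/def2-SVP//B3LYP-D3(BJ)/def2-SVP in the gas phase, in electronic energy, between the separate, relaxed molecules of the two sides. The third entry is a -30.4 kcal/mol reaction energy at ωB97X-D/def2-SVP//B3LYP-D3(BJ)/def2-SVP in the gas phase, in electronic energy, between the separate, relaxed molecules of the two sides. The fourth is a -27.0 kcal/mol reaction energy at ωB97X-D/6-311+G(d,p)//B3LYP-D3(BJ)/def2-SVP in the gas phase, in electronic energy, between the separate, relaxed molecules of the two sides. The round ends on a -24.5 kcal/mol reaction energy at PBE0-D3(BJ)/def2-TZVP//B3LYP-D3(BJ)/def2-SVP in the gas phase, in electronic energy, between the separate, relaxed molecules of the two sides.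

Back to the barrier, each single point set against the reference, same order again. Opening the list, in electronic energy in the gas phase, the change from B3LYP-D3(BJ)/def2-SVP to B3LYP/def2-SVP//B3LYP-D3(BJ)/def2-SVP raises the barrier, counted from the separated molecules, by 9.1 kcal/mol. For the next entry, in electronic energy in the gas phase, the change from B3LYP-D3(BJ)/def2-SVP to ωB97X-D/def2-SVP//B3LYP-D3(BJ)/def2-SVP raises the barrier, counted from the separated molecules, by 5.2 kcal/mol. Moving on to the other basis set, in electronic energy in the gas phase, the change from B3LYP-D3(BJ)/def2-SVP to ωB97X-D/6-311+G(d,p)//B3LYP-D3(BJ)/def2-SVP raises the barrier, counted from the separated molecules, by 6.9 kcal/mol. And for the last entry, in electronic energy in the gas phase, the change from B3LYP-D3(BJ)/def2-SVP to PBE0-D3(BJ)/def2-TZVP//B3LYP-D3(BJ)/def2-SVP raises the barrier, counted from the separated molecules, by 5.1 kcal/mol.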